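All the forecaster could see was the drawing of the step: two molecules, one product and the bonds that change. It saw no number from the calculation. The step as drawn is `FC(F)(F)[C:6]([CH:1]=[C:2]=[O:7])=[O:4].Fc1ccc([CH:5]=[O:10])cc1>>Fc1ccc([C@H:5]2[O:4][C:6](C(F)(F)F)=[CH:1][C:2](=[O:7])[O:10]2)cc1`. The step drawn here, read from left to right, is a [4+2] cycloaddition of an alpha-oxoketene with a carbonyl compound to a 1,3-dioxin-4-one. Partner A is `[O:7]=[C:2]=[CH:1][C:6](=[O:4])C(F)(F)F`, which bears C1, C2, O4, C6 and O7, and partner B is `[O:10]=[CH:5]c1ccc(F)cc1`, which bears C5 and O10.

Start at the bench with the drawing. In partner A, O4 is double-bonded to C6, C6 carries the trifluoromethyl group, and C1 joins C6 to the ketene carbon C2, which also carries O7. In partner B, C5 is the aldehyde carbon, double-bonded to O10, and it carries the para-fluorophenyl ring. Two bonds form, O4-C5 and C2-O10. The product is a ring of six atoms.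

The forecaster reasoned that C2 should be strongly electrophilic, since the acyl group with its trifluoromethyl end would drain electron density from the conjugated system. It thought that O10 would be a fair nucleophile for that carbon. The forecaster expected O4 to be only weakly nucleophilic. It also reasoned that C5 would become strongly electrophilic only once O10 had begun to donate into C2. The forecaster concluded that C2-O10 should form first and be short at the saddle point, and that O4-C5 should lag and stay long. It pictured the lone pairs of O4 and O10 doing the attacking, with no orbital phase inversion needed. The forecaster argued that this and the activated ketene should decide the barrier, and it guessed a figure for the climb from the complex. The forecaster judged that one bond would be largely made and the other barely begun. It concluded that the transition state should be central, since the ketene would have lost much of its cumulene character while the ring would still be open.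

Now the calculated structures. The finished ring has C2-O10 at 1.38 Å at the product end of the path, and the saddle point has C2-O10 at 2.00 Å at the transition state. The forecast of 1.72 Å for C2-O10 came out 0.28 Å too short. The other new bond goes from O4-C5 at 1.44 Å at the product end of the path in the ring to O4-C5 at 2.39 Å at the transition state. The forecast of 2.40 Å for O4-C5 came out 0.01 Å too long, which counts as a hit.

Lengths tell part of the story, and bond orders tell the rest. By bond order is meant the Wiberg bond order in the IAO basis, by charge the IAO charge, at B3LYP-D3(BJ)/def2-SVP. The optimised saddle point has C2-O10 with a bond order of 0.26 at the transition state and O4-C5 with a bond order of 0.08. Around the rest of the ring it shows O4-C6 with a bond order of 1.69, C6-C1 with a bond order of 1.21 and C1-C2 with a bond order of 1.43. How much charge has moved by then? Partner B has given up 0.16 e of charge at the transition state, and partner A has taken up 0.16 e of charge at the transition state. On the frontier orbitals, the gap from the HOMO of partner A to the LUMO of partner B at B3LYP-D3(BJ)/def2-SVP, 6.0 eV, is larger than the gap from the HOMO of partner B to the LUMO of partner A at B3LYP-D3(BJ)/def2-SVP, 4.9 eV. How far has the step come? C2-O10 has covered 26% of the way to its product bond order at the transition state, and O4-C5 has covered 8% of the way to its product bond order. The two forming bonds have made 17% of their change in bond order on average. The blind forecast that the transition state would be central does not hold: the transition state is early.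

That leaves the energies. The level is PBE0-D3(BJ)/def2-TZVP//B3LYP-D3(BJ)/def2-SVP in the gas phase and the energies are given in free energy (low modes after Grimme, 1 M), unless something else is named; a barrier is counted from the complex of the two partners. Getting the two partners into shape for the saddle point is a matter of distortion: the electronic distortion energy of partner B at B3LYP-D3(BJ)/def2-SVP in the gas phase, 0.9 kcal/mol, is smaller than that of partner A, 13.3 kcal/mol. Next comes an electronic interaction energy of -18.0 kcal/mol between the two distorted partners at the transition state at B3LYP-D3(BJ)/def2-SVP in the gas phase. Across the whole step the calculation has a reaction energy in free energy (low modes after Grimme, 1 M) between the minima at the two ends of the path at PBE0-D3(BJ)/def2-TZVP//B3LYP-D3(BJ)/def2-SVP in the gas phase that comes to -16.9 kcal/mol. The climb itself is the last question. With the saddle point and the minima on both sides kept as optimised at B3LYP-D3(BJ)/def2-SVP, the barrier in free energy (low modes after Grimme, 1 M) above the complex of the two partners in the gas phase comes to 7.2 kcal/mol at B3LYP-D3(BJ)/def2-SVP, 8.0 kcal/mol at B3LYP-D3(BJ)/def2-TZVP, 6.4 kcal/mol at PBE0-D3(BJ)/def2-SVP, 9.2 kcal/mol at ωB97X-D/def2-SVP and 7.1 kcal/mol at PBE0-D3(BJ)/def2-TZVP. The blind forecast of 13.0 kcal/mol for the barrier in free energy (low modes after Grimme, 1 M) above the complex of the two partners at PBE0-D3(BJ)/def2-TZVP//B3LYP-D3(BJ)/def2-SVP in the gas phase came out 5.9 kcal/mol too high.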